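`O=[C:1]1[O:9][CH2:2][CH:3]=[CH:8][C@@H:6]1Cc1ccccc1>>O=[C:1]=[O:9].c1ccc(C/[CH:6]=[CH:8]/[CH:3]=[CH2:2])cc1`

`O=[C:1]1[O:9][CH2:2][CH:3]=[CH:8][C@H:6]1C(F)(F)F>>O=[C:1]=[O:9].FC(F)(F)/[CH:6]=[CH:8]/[CH:3]=[CH2:2]`

Each of the two reactions drawn here, read from left to right, is a retro-hetero-Diels-Alder loss of carbon dioxide from a 3,6-dihydro-2-pyranone to a diene.

The single change between the two structures is the group on C6: a benzyl group, joined through its methylene carbon, in the benzyl member, and a trifluoromethyl group, joined through the carbon that bears three fluorines, in the trifluoromethyl member. Everything else in the two reactants is identical. Each is a six-membered cyclic ester. The ring runs from the carbonyl carbon C1 through the ring oxygen O9 to the methylene carbon C2, on to the alkene carbons C3 and C8, then to C6, which is bonded back to C1. In both reactions two ring bonds break, C6-C1 and C2-O9, and no bond forms between atoms that were unbonded. Of the remaining ring bonds, C6-C8 rises to a double bond, C3-C2 rises to a double bond, C8-C3 drops to a single bond, and O9-C1 rises to a double bond. C6 loses a bond, so the changed group stands directly on a reacting atom. C1 departs with its carbonyl oxygen and O9 as carbon dioxide, a product common to both reactions. The four carbons C6, C8, C3 and C2 form an open-chain diene, with a methylene end at C2 and the changed group on C6 at the other end.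

Gaps of 1.0 kcal/mol or less are left uncalled; the two barriers have one kind of zero: the reactant at its lowest located minimum; both levels are asked on one set of geometries, optimised at B3LYP-D3(BJ)/def2-SVP; every barrier below is an electronic energy in the gas phase. The benzyl member comes to a barrier of 39.0 kcal/mol at B3LYP-D3(BJ)/def2-SVP, the trifluoromethyl member to one of 40.8 kcal/mol: the two lie 1.8 kcal/mol apart, and the benzyl member has the lower barrier. At B3LYP-D3(BJ)/def2-TZVP, the benzyl member has a barrier of 36.4 kcal/mol and the trifluoromethyl member one of 37.8 kcal/mol: the two lie 1.4 kcal/mol apart, and the benzyl member has the lower barrier. The benzyl member's barrier moves by -2.6 kcal/mol from B3LYP-D3(BJ)/def2-SVP to B3LYP-D3(BJ)/def2-TZVP, the trifluoromethyl member's by -3.0 kcal/mol; the gap, the trifluoromethyl member's barrier less the benzyl member's, goes from +1.8 kcal/mol to +1.4 kcal/mol: a move of 0.4 kcal/mol. Taking the counted pairs of the class together, 387 pairs of 306 reactions, by size, the median move is 3.0 kcal/mol for a barrier and 0.4 kcal/mol for a gap, and eight gaps of ten move by 0.8 kcal/mol or less; counted over the 267 pairs whose gap is called at B3LYP-D3(BJ)/def2-SVP: the same order at B3LYP-D3(BJ)/def2-TZVP in 244, the other order in none, too close to call in 23; the count holds this pair too. Should a further pair of this class come up, the gap at B3LYP-D3(BJ)/def2-TZVP is estimated as the gap at B3LYP-D3(BJ)/def2-SVP, plus or minus 0.8 kcal/mol in eight cases of ten; a barrier by itself moves by 3.0 kcal/mol in the median, at least twice as far as a gap (0.4 kcal/mol); the 0.8 kcal/mol comes from the spread of the gaps' moves and holds nothing of the error of either level. Here the gap moves by 0.4 kcal/mol and so lies within the 0.8 kcal/mol that eight of ten keep; the benzyl member has the lower barrier at B3LYP-D3(BJ)/def2-SVP and at B3LYP-D3(BJ)/def2-TZVP alike: the order holds.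

How often such an estimate holds was counted on some computed cases of the class; for further cases it may hold less often.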